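On the board we have `O=[c:2]1o[cH:7][c:9](O)[nH:4]1>>[H]/[N:4]=[C:9](\O)[CH:7]1O[C:2]1=O`. C2-C7 has to form and N4-C2 has to break. Let us walk round the five-membered ring of the reactant. C2 carries the carbonyl oxygen outside the ring, the ring oxygen links C2 to C7, C7 carries a hydrogen, C9 carries the hydroxyl group, and N4, with its own hydrogen, joins C9 to C2. In the product the ring oxygen is still bonded to both C2 and C7, so C2-C7 closes a ring of three atoms. N4 now stands on C9 alone: N4-C9 rises to a double bond and C9-C7 drops to a single bond.

Between these two minima lies a saddle point, where the reacting atoms C2, C7, C9 and N4 form a ring of four atoms. The saddle point and the minima on both sides are optimised at B3LYP-D3(BJ)/def2-SVP, and every other level we use here is a single point on those geometries. So we have some questions to put. How high is the barrier at the level of the geometry? What does M06-2X/def2-TZVP do to that barrier, and what does ωB97M-V/def2-TZVP do to it? And what becomes of the energy between the two ends of the path?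

We settle the convention now: unless something else is named, an energy here is an electronic energy at B3LYP-D3(BJ)/def2-SVP in the gas phase, and a barrier is counted from the minimum at the reactant end of the path. We take the shifts next, one level at a time. Going from B3LYP-D3(BJ)/def2-SVP to M06-2X/def2-TZVP//B3LYP-D3(BJ)/def2-SVP, in electronic energy in the gas phase, moves the barrier, counted from the minimum at the reactant end of the path, by 0.4 kcal/mol, which counts as about the same. Now the second single-point level: going from B3LYP-D3(BJ)/def2-SVP to ωB97M-V/def2-TZVP//B3LYP-D3(BJ)/def2-SVP, in electronic energy in the gas phase, lowers the barrier, counted from the minimum at the reactant end of the path, by 1.3 kcal/mol. With the shifts on the board, we write down the barriers themselves, in the same order of levels and with the level of the geometry at the head: the barrier in electronic energy above the minimum at the reactant end of the path in the gas phase, always with the saddle point and the minima on both sides as optimised at B3LYP-D3(BJ)/def2-SVP, comes to 70.7 kcal/mol at B3LYP-D3(BJ)/def2-SVP, 71.1 kcal/mol at M06-2X/def2-TZVP and 69.4 kcal/mol at ωB97M-V/def2-TZVP.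

One question remains, the energy between the two ends, and we go through it in that same order. The calculation puts down a reaction energy in electronic energy between the minima at the two ends of the path at B3LYP-D3(BJ)/def2-SVP in the gas phase that comes to 32.8 kcal/mol. The first single point brings a reaction energy in electronic energy between the minima at the two ends of the path at M06-2X/def2-TZVP//B3LYP-D3(BJ)/def2-SVP in the gas phase that comes to 31.3 kcal/mol. The second brings a reaction energy in electronic energy between the minima at the two ends of the path at ωB97M-V/def2-TZVP//B3LYP-D3(BJ)/def2-SVP in the gas phase that comes to 30.2 kcal/mol.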